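Which bonds have to be made and broken, named by their atom labels, in `C[N+:2](=[CH2:5])[C-:9](C(F)(F)F)[C:8](C(F)(F)F)=[O:3]>>C[N:2]1[CH2:5][O:3][C:8](C(F)(F)F)=[C:9]1C(F)(F)F`?

The step drawn here, read from left to right, is a ring closure of an acyl azomethine ylide to a 4-oxazoline.

One new bond is needed: C5-O3 forms, joining the methylene carbon to the acyl oxygen. The drawing shows no atom pair parted outright.

Which drawn bond orders differ between the two sides? N2-C5 drops to a single bond. C8-O3 drops to a single bond as well, and the oxygen O3 is an ether oxygen on the product side. C9-C8 rises to a double bond.

What are the two molecules? The reactant is an open chain with no ring, drawn with two formal charges, plus on N2 and minus on C9. The product is a neutral five-membered ring that holds one nitrogen and one oxygen, and no atom in it bears a formal charge.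

What sits at the reacting atoms? C5 carries two hydrogens and nothing else beyond its bonds to the ring atoms of the product. C8 and C9 each carry a trifluoromethyl group, one on each carbon. N2 carries a methyl group.

A reaction energy here is the product side's energy less the reactant side's, taken between the reactant and the product, each at its lowest located minimum; energies, geometries and harmonic frequencies alike come from B3LYP-D3(BJ)/def2-SVP, gas phase; the class is one in which one molecule becomes another; each species counts as an ideal gas at 1 atm, 298.15 K; what is called the entropy term is minus the temperature times the change of entropy: plus where entropy is lost, minus where it is gained.

A correction of +0.6 kcal/mol leads from this step's reaction energy of -8.0 kcal/mol in electronic energy to -7.4 kcal/mol in free energy.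

This correction is made of +0.7 kcal/mol in zero-point energy and thermal enthalpy and -0.1 kcal/mol in the entropy term.

Over 17,607 computed steps of every class in which one molecule becomes another (up to 26 non-hydrogen atoms), the corrections have their median at +0.1 kcal/mol; -1.6 kcal/mol to +3.1 kcal/mol holds four in five; for a step whose class is not counted, that gives the rule by the count of molecules: the electronic reaction energy as it stands, margin 3.0 kcal/mol.

For the 55 steps counted in this class alone the correction has a median of +1.3 kcal/mol and spans +0.8 kcal/mol to +1.8 kcal/mol in four cases of five; the step told here stands under that range.

The class's rule gives a further step's reaction energy in free energy as its electronic reaction energy plus 1.3 kcal/mol, and its margin is 0.5 kcal/mol, and at least four in five of the counted corrections lie that near the median; the margins told here describe the correction's spread, not the reaction energy's accuracy.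

On this step the rule by the count of molecules adds nothing: -8.0 kcal/mol against -7.4 kcal/mol computed, 0.6 kcal/mol apart, inside the count's margin of 3.0 kcal/mol.

Worked with the class's median, -8.0 kcal/mol plus 1.3 kcal/mol comes to -6.7 kcal/mol, which lies 0.7 kcal/mol from the computed -7.4 kcal/mol, outside the class's margin of 0.5 kcal/mol; the nearer estimate is the one by the count of molecules.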